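Start with what sits on the reacting atoms, and read it off the drawing: `[N-:1]=[N+:7]=[O:9].CC[C:6]#[C:3]C(=O)OC>>CC[c:6]1[o:9][n:7][n:1][c:3]1C(=O)OC`. The step drawn here, read from left to right, is a 1,3-dipolar cycloaddition of nitrous oxide to an alkyne. On the left you have two molecules. One is nitrous oxide, a chain of three atoms, N1, N7 and O9, with a formal minus charge on N1 and a formal plus charge on N7; its two ends, N1 and O9, carry no other group. The other is an alkyne with the triple bond C6-C3. What sits on C6? An ethyl group, joined through its methylene carbon. And on C3? A methyl ester group, joined through its carbonyl carbon. On the right you have one neutral molecule, and the formal charges are gone. What is new there? Two bonds: O9-C6 forms at the carbon with the ethyl group, and N1-C3 forms at the carbon with the ester group. C6, O9, N7, N1 and C3 now make up a ring of five atoms. Which bonds are gone? No bond breaks as drawn. O9-N7, double on the left, drops to a single bond in the ring. C6-C3, triple on the left, is a ring bond on the right.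

Electronic energies in the gas phase are used throughout; one set of geometries, optimised at B3LYP-D3(BJ)/def2-SVP, serves both levels; each reaction energy is taken between the separate, relaxed molecules of the two sides. This step's reaction energy is -44.0 kcal/mol at B3LYP/def2-SVP and -49.5 kcal/mol at B3LYP-D3(BJ)/def2-SVP: the reaction energy shifts by -5.5 kcal/mol. Among the 56 steps counted for this class, the same change of level shifts the reaction energy by -5.3 kcal/mol in the median, by -6.6 kcal/mol to -4.1 kcal/mol in eight of ten; this step, one of those counted, lies inside that span. As to a further step of the class, take 5.3 kcal/mol off its reaction energy at B3LYP/def2-SVP to estimate the one at B3LYP-D3(BJ)/def2-SVP, with a margin of 1.3 kcal/mol, as far as that span reaches from the median; the margin is on the shift between the two levels alone, not on how accurate either level is. Applied to this step, the rule turns -44.0 kcal/mol into -49.3 kcal/mol (less 5.3 kcal/mol), against -49.5 kcal/mol at B3LYP-D3(BJ)/def2-SVP, a gap of 0.2 kcal/mol, inside the margin.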